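Both paths start from one molecule, `CC(=O)[C:3]1=[CH:8][C:1](=O)[C@@H:7]1C`, and the comparison rests on that shared origin. Its ring has four members, C1, C8, C3 and C7. C1 carries the carbonyl oxygen, C3 carries the acetyl group, and a double bond joins C3 to C8. C7 is the stereocentre of the ring: it bears a methyl group, a hydrogen, C1 and C3.

Either path opens this ring through the same change of bonds, drawn here for one of them: `CC(=O)[C:3]1=[CH:8][C:1](=O)[C@@H:7]1C>>CC(=O)/[C:3]([CH:8]=[C:1]=O)=[CH:7]/C`. C1-C7 breaks, and the ring is lost. C1-C8 rises to a double bond, and with its oxygen C1 becomes the end of a ketene. C3-C7 rises to a double bond. C8-C3 drops to a single bond. With C1-C7 broken, C7 keeps its methyl group and its hydrogen and stays joined to C3. The acetyl group stays on C3 on either path, and in the product the ketene arm stands on C3 beside it.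

So the fork lies outside the list of bonds and in the name of the new alkene. The E-alkene path ends at `C/[CH:7]=[C:3](\[CH:8]=[C:1]=O)C(C)=O`, and the Z-alkene path ends at `C/[CH:7]=[C:3](/[CH:8]=[C:1]=O)C(C)=O`. The two products have one connectivity and differ in the arrangement of the groups about C3-C7.

What is open comes down to three questions. How far has the breaking bond travelled at each transition state? How high does each barrier stand? And where does each product lie relative to the reactant? This discussion stays with what the calculation covers: these two paths, their transition states and their products.

The two paths can now be followed to their saddle points. The bond orders are of Wiberg's kind, in the IAO basis, at B3LYP-D3(BJ)/def2-SVP. Looking at the breaking bond, C1-C7 has covered 56% of the way to its product bond order at the E-alkene transition state, and C1-C7 has covered 55% of the way to its product bond order at the Z-alkene transition state. As to where the saddle points lie along the path, the transition state is central in both paths.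

How high are these two transition states? What follows is electronic energy at ωB97M-V/def2-TZVP on geometries from B3LYP-D3(BJ)/def2-SVP in the gas phase, with each barrier counted from the reactant at its lowest located minimum, wherever nothing else is named. Setting the two paths side by side, going from the Z-alkene path to the E-alkene path raises the barrier in electronic energy above the reactant at its lowest located minimum at ωB97M-V/def2-TZVP//B3LYP-D3(BJ)/def2-SVP in the gas phase by 3.5 kcal/mol, from 28.4 kcal/mol to 31.9 kcal/mol. On these barriers, the Z-alkene path is favoured over the E-alkene path, of the paths computed.

Does the progress of the breaking bond tell the two transition states apart? The share of its change in bond order that C1-C7 has made at the Z-alkene transition state, 55%, and that at the E-alkene transition state, 56%, are about the same.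

The third question turns to the products, and on it the reaction energy in electronic energy between the reactant and the product, each at its lowest located minimum at ωB97M-V/def2-TZVP//B3LYP-D3(BJ)/def2-SVP in the gas phase on the E-alkene path, -4.8 kcal/mol, is lower than that on the Z-alkene path, 0.8 kcal/mol.

Beside the barriers given above stands a second pair, and here the barrier in electronic energy above the reactant at its lowest located minimum at B3LYP-D3(BJ)/def2-SVP in the gas phase on the Z-alkene path, 24.8 kcal/mol, is lower than that on the E-alkene path, 28.7 kcal/mol.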